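The two reactions differ in one group. The ethyl member runs as `CC[N+:5](=[CH2:4])[O-:7].O=C1OC[CH:2]=[CH:3]1>>CC[N:5]1[CH2:4][C@H:2]2COC(=O)[C@H:3]2[O:7]1` and the phenyl member as `c1ccc([N+:5](=[CH2:4])[O-:7])cc1.O=C1OC[CH:2]=[CH:3]1>>O=C1OC[C@H:2]2[CH2:4][N:5](c3ccccc3)[O:7][C@@H:3]12`. The alkene partner is the same in both, `O=C1[CH:3]=[CH:2]CO1`, a ring in which C3 is bonded to the carbonyl carbon of the ester group. The varied group stands on N5, the middle atom of the dipole. N5 itself gains no new bond, but it is joined to C4 and to O7, the two atoms of the dipole that do. C4 joins C2 and O7 joins C3, so two bonds form and a ring of five atoms closes.

What should the change do to the barrier? The forecaster reasoned that an ethyl group would be a weak donor with no conjugation. It reasoned that a phenyl group on N5 would conjugate with the dipole and draw density out of it. That should make the phenyl dipole less willing to bond to the alkene. The forecaster thought that this conjugation would also steady the separated molecule and would be largely lost as N5 bends on the way to the product. The forecaster assumed that the flat phenyl ring would win a part of this back through attraction to the alkene partner, but that this part would be too small to reverse the order. The forecaster expected the ethyl member to have the lower barrier and put a figure on the gap between the two.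

What follows is electronic energy at ωB97M-V/def2-TZVP on geometries from B3LYP-D3(BJ)/def2-SVP in the gas phase wherever nothing else is named, with each barrier counted from the separated molecules. Each member's transition state is the exo one; the endo paths are not compared here. As for the order of the two barriers, the blind forecast that the ethyl member would have the lower barrier does not hold: the barrier in electronic energy above the separated molecules at ωB97M-V/def2-TZVP//B3LYP-D3(BJ)/def2-SVP in the gas phase for the phenyl member, 9.9 kcal/mol, is lower than that for the ethyl member, 13.7 kcal/mol. The size of the gap comes next: the blind forecast of 1.5 kcal/mol for the gap by which the ethyl member would lie below the other, both barriers taken in electronic energy above the separated molecules at ωB97M-V/def2-TZVP//B3LYP-D3(BJ)/def2-SVP in the gas phase, came out 5.3 kcal/mol too large. Going from the ethyl group on N5 to the phenyl group, the barrier in electronic energy above the separated molecules at ωB97M-V/def2-TZVP//B3LYP-D3(BJ)/def2-SVP in the gas phase of the phenyl member lies 3.8 kcal/mol below that of the ethyl member.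

The bonds to ask about are the two that form, C4-C2 at the carbon end of the dipole and O7-C3 at its oxygen end. C4 and O7 are the neighbours of the changed atom. How far has each bond come at the transition state in the two members? The bond orders are of Wiberg's kind, in the IAO basis, at B3LYP-D3(BJ)/def2-SVP. The two members are about the same in the mean share of their change in bond order that the two forming bonds have made, the share of its change in bond order that C4-C2 has made, the share of its change in bond order that O7-C3 has made and the synchronicity, all at the transition state.

And where on the path does that point lie? The transition state is early in both members.

At the end of the step, the reaction energy in electronic energy between the separate, relaxed molecules of the two sides at ωB97M-V/def2-TZVP//B3LYP-D3(BJ)/def2-SVP in the gas phase for the phenyl member, -33.6 kcal/mol, is lower than that for the ethyl member, -30.1 kcal/mol.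

One other pair of barriers remains: the barrier in electronic energy above the separated molecules at B3LYP-D3(BJ)/def2-SVP in the gas phase for the ethyl member, 7.9 kcal/mol, is higher than that for the phenyl member, 3.3 kcal/mol.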